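The bonds at stake stand in the reaction as drawn, `COC[C:8]([C-:7](C#N)[N+:4](c1ccccc1)=[CH2:1])=[O:9]>>COC[C:8]1=[C:7](C#N)[N:4](c2ccccc2)[CH2:1][O:9]1`. One new bond closes the ring: C1-O9, from the methylene end at C1 to the carbonyl oxygen O9. The drawing shows no bond that breaks. N4-C1 drops to a single bond, C8-O9 drops to a single bond, and C7-C8 rises to a double bond. On the left, N4 carries the formal plus charge and the phenyl group, C7 carries the formal minus charge and the cyano group, and C8 holds the methoxymethyl chain. On the right, the formal charges are gone and each of these groups stays on its atom. The drawn product has a five-membered ring of one oxygen, one nitrogen and three carbons. The step drawn here, read from left to right, is a ring closure of an acyl azomethine ylide to a 4-oxazoline.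

How high is the saddle point between these two structures? Is that height a single number, or does it move with the method behind the energy? And where does the path end relative to its start?

As a convention for what comes next, unless something else is named, barriers are counted from the reactant at its lowest located minimum and given in electronic energy, in the gas phase, at ωB97M-V/def2-TZVP//B3LYP-D3(BJ)/def2-SVP. The closure of C1-O9 has a barrier that comes to 5.4 kcal/mol in electronic energy above the reactant at its lowest located minimum at ωB97M-V/def2-TZVP//B3LYP-D3(BJ)/def2-SVP in the gas phase. The structures can stay fixed while the method of the energy changes, and the same saddle point then carries several numbers. Side by side, on the geometries optimised at B3LYP-D3(BJ)/def2-SVP, the saddle point's and those of the minima on both sides, the barrier in electronic energy above the reactant at its lowest located minimum in the gas phase comes to 6.2 kcal/mol at B3LYP-D3(BJ)/def2-SVP, 7.7 kcal/mol at M06-2X/def2-TZVP, 6.3 kcal/mol at ωB97X-D/6-311+G(d,p), 6.4 kcal/mol at ωB97X-D/def2-TZVP and 5.4 kcal/mol at ωB97M-V/def2-TZVP. Three of these values can be set against the one from the method that produced the geometries. For the first of them, in electronic energy in the gas phase, the change from B3LYP-D3(BJ)/def2-SVP to M06-2X/def2-TZVP//B3LYP-D3(BJ)/def2-SVP raises the barrier, counted from the reactant at its lowest located minimum, by 1.5 kcal/mol. The second comparison runs on the same structures: in electronic energy in the gas phase, the change from B3LYP-D3(BJ)/def2-SVP to ωB97X-D/6-311+G(d,p)//B3LYP-D3(BJ)/def2-SVP moves the barrier, counted from the reactant at its lowest located minimum, by 0.1 kcal/mol: the two values count as about the same. The third is of the same kind: in electronic energy in the gas phase, the change from B3LYP-D3(BJ)/def2-SVP to ωB97X-D/def2-TZVP//B3LYP-D3(BJ)/def2-SVP moves the barrier, counted from the reactant at its lowest located minimum, by 0.2 kcal/mol: the two values count as about the same.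

Where does the step lead? The ring closure has a reaction energy of -7.1 kcal/mol in electronic energy between the minima at the two ends of the path at B3LYP-D3(BJ)/def2-SVP in the gas phase. It also has a reaction energy of -11.2 kcal/mol in electronic energy between the minima at the two ends of the path at ωB97M-V/def2-TZVP//B3LYP-D3(BJ)/def2-SVP in the gas phase.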